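The drawing of `C[C:8](=O)[C@@:9]1(C)[CH:1]=[CH:3][C:6](c2ccco2)=[CH:5]1>>C[C:8](=O)[C@H:5]1[C:9](C)=[CH:1][CH:3]=[C:6]1c1ccco1` puts an acetyl group and a methyl group on C9, the ring carbon of the reactant that has four carbon neighbours. The acetyl carbon is C8: it bears the carbonyl oxygen and a methyl group of its own, and in the reactant it is bonded to the ring at C9. Next to C9 stand two ring carbons, C1 and C5, each with one hydrogen. C5 is doubly bonded to C6, and C6 carries the furan ring, attached through the furan carbon beside the oxygen. C1 is doubly bonded to C3, which has one hydrogen, and C3 is singly bonded to C6, which completes the drawn ring. In the product, C5 is the ring carbon with four neighbours: the acetyl carbon, its hydrogen, C9 and C6. C9 still has its methyl group and C6 still has the furan ring, so C5 stands between the methyl-bearing carbon and the furan-bearing carbon.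

The step drawn here, read from left to right, is a [1,5]-sigmatropic shift of an acyl group around a cyclopentadiene ring.

Now the account of the bonds, one at a time. C8-C5 forms. C8-C9 breaks. That is one bond made and one bond lost, and the acetyl group as a whole moves from C9 to its ring neighbour C5. C8 keeps its methyl group and its oxygen on both sides of the arrow. The four remaining changes all lie in the ring, and the drawn structures show each of them. C9-C1 rises to a double bond. C6-C3 rises to a double bond. C5-C6 drops to a single bond. C3-C1 drops to a single bond. The two ring double bonds of the reactant have therefore moved round by one position each, and C9 ends up as a doubly bonded ring carbon with three neighbours. The hydrogens on C1, C3 and C5 stay where they are drawn. The furan ring is drawn the same on both sides. Both sides have the same formula, so the step is an isomerisation of one molecule.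

How far a bond has come means the share that it has made of its change in Wiberg bond order between the path's two ends; energies are electronic, at B3LYP-D3(BJ)/def2-SVP, in the gas phase, counted from the minimum at the reactant end of the path. The barrier comes to 17.7 kcal/mol, the reaction energy to -6.5 kcal/mol. At the saddle point C8-C5 measures 1.92 Å (bond order 0.42) and C8-C9 measures 1.90 Å (bond order 0.44). There the two forming and breaking bonds have come 47% of their way on the mean; in its class, 97 steps computed alike, the median is 50% and eight of ten lie between 48% and 52%: this step lies at the lower edge of that span, within a point of its end. Halved at the median of their reaction energies, -1.7 kcal/mol, these steps show a median of 49% at the saddle points of the half with the lower reaction energies and of 50% in the other half: within a point of each other: in this class the two halves do not part; this step is of the half with the lower reaction energies. Three classes, computed alike and ordered by their median reaction energies, each with that median and, behind it, the median of how far the bonds have come at its saddle points: a loss of carbon dioxide from a dioxazolone to an isocyanate (the Lossen type), 206 steps: -46.1 kcal/mol, 45%; a 1,3-dipolar cycloaddition of a nitrone to an imine, 39 steps: -12.6 kcal/mol, 44%; this step's class, 97 steps: -1.7 kcal/mol, 50%. Eight of ten or more of the steps of this step's class keep within 2 points of its median; allow for as much on a next step of the class.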